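`CC/[CH:3]=[N+:6](/C)[O-:1].FC(F)(F)C(F)(F)[CH:8]=[CH2:7]`

Bonds to make here: C3-C7 and O1-C8. As drawn, nothing gets broken outright, but C3-N6 drops to a single bond and C7-C8 drops to a single bond. The reaction as drawn, for my own reference: `CC/[CH:3]=[N+:6](/C)[O-:1].FC(F)(F)C(F)(F)[CH:8]=[CH2:7]>>CC[C@H:3]1[N:6](C)[O:1][C@@H:8](C(F)(F)C(F)(F)F)[CH2:7]1`. The step drawn here, read from left to right, is a 1,3-dipolar cycloaddition of a nitrone to an alkene.

Reading the partners off the drawing. The nitrone `CC/[CH:3]=[N+:6](/C)[O-:1]` has C3 carrying an ethyl group and one hydrogen, and C3 is doubly bonded to N6. N6 carries a methyl group and O1, with the formal plus charge on N6 and the formal minus charge on O1. The alkene `FC(F)(F)C(F)(F)[CH:8]=[CH2:7]` has a terminal methylene, C7, doubly bonded to C8, and C8 bears the pentafluoroethyl group. So C3 has to pick up the methylene end, C7, and O1 has to pick up C8, the carbon with the fluorinated chain.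

The product `CC[C@H:3]1[N:6](C)[O:1][C@@H:8](C(F)(F)C(F)(F)F)[CH2:7]1` has a ring of five atoms. Going round it: C3, N6, O1, C8, C7, and back to C3. The formal charges are gone. The ethyl group stays on C3, the methyl group on N6 and the pentafluoroethyl group on C8. The transition state studied here is the exo one, its reacting atoms forming a ring of five.

For the numbers from here on, here the level is B3LYP-D3(BJ)/def2-SVP in the gas phase, energies are told in electronic energy and a barrier is measured from the complex of the two partners, save where something else is named. Charges are IAO charges and bond orders are Wiberg bond orders in the IAO basis.

The atoms to watch on the way are C3 with C7 and O1 with C8: 4% into the stretch of the path in which the bonds change, the electronic energy at B3LYP-D3(BJ)/def2-SVP in the gas phase stands at 4.7 kcal/mol above the complex of the two partners; C3-C7 is 2.70 Å long (bond order 0.07), O1-C8 is 2.55 Å long (0.07).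

Where does the transition state lie? The transition state lies at 49% of the stretch of the path in which the bonds change.

How far have the two forming bonds come at that point? The two forming bonds have made 38% of their change in bond order at the transition state, on average: by that measure (under 40% early, over 60% late) it is early; where it lies on the way, in per cent of the stretch, is another measure.

How high is the transition state? The calculation gives a barrier of 12.3 kcal/mol above the complex of the two partners, in electronic energy at B3LYP-D3(BJ)/def2-SVP in the gas phase. Beside that stands a barrier of 15.8 kcal/mol above the complex of the two partners, in electronic energy at ωB97M-V/def2-TZVP//B3LYP-D3(BJ)/def2-SVP in the gas phase.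

Along the path the bonds change in one stage.

The atoms to check again are C3, C7, O1 and C8: 74% into the stretch of the path in which the bonds change, the electronic energy at B3LYP-D3(BJ)/def2-SVP in the gas phase stands at 2.2 kcal/mol above the complex of the two partners; C3-C7 is 1.74 Å long (bond order 0.82), O1-C8 is 1.93 Å long (0.62).

At 74% of that stretch the path is not yet at its end: the energy there lies 26.6 kcal/mol above the minimum at the product end of the path. The whole step has a reaction energy that comes to -24.4 kcal/mol between the minima at the two ends of the path, in electronic energy at B3LYP-D3(BJ)/def2-SVP in the gas phase.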